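Look at the groups on and next to the reacting atoms as you read the reaction as drawn: `CO[C:2](C(=[OH+])/[CH:3]=[CH:8]/C(C)(C)C)=[CH2:9]>>CO[C+:2]1C(O)=[CH:3][C@@H:8](C(C)(C)C)[CH2:9]1`. C2 carries a methoxy group and C8 carries a tert-butyl group, while C9 is a bare methylene end and C3 bears a single hydrogen. As drawn, from left to right, this step is a Nazarov cyclisation.

What is the reactant? It is a cation with its positive charge drawn on oxygen: a protonated carbonyl group whose carbon is bonded to both C2 and C3. On one side of that carbon stands the double bond between C2 and C9, and on the other side stands the double bond between C3 and C8. The carbonyl carbon therefore links two carbon-carbon double bonds, and the chain ends in C9 at one terminus and C8 at the other. Are those two terminal atoms bonded to each other in the reactant? No, they are not.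

Which bonds change, then? C9-C8 forms, and it is the one new bond between carbon atoms in this step. C9-C2 drops to a single bond, and C3-C8 drops to a single bond.

And what do you get? The product has a new five-membered ring, made up of C2, C9, C8, C3 and the carbon that bears oxygen. The positive charge is now drawn on C2, which keeps its methoxy group. The oxygen is now a hydroxyl group, on a carbon joined to C3 by a new double bond. C8 now bears a hydrogen and the tert-butyl group, and it is a stereocentre.

Geometries from B3LYP-D3(BJ)/def2-SVP; on them electronic energies in the gas phase, barriers from the reactant at its lowest located minimum. From B3LYP-D3(BJ)/def2-SVP to B3LYP-D3(BJ)/def2-TZVP this step's barrier goes from 22.5 kcal/mol to 21.5 kcal/mol: by -1.0 kcal/mol. The class's own record, 130 steps computed alike: a median move of -0.4 kcal/mol, eight of ten from -1.5 kcal/mol to +0.2 kcal/mol: this step lies inside that span. A small median move, -0.4 kcal/mol: what counts on a next step of this class computed alike is the allowance, 1.1 kcal/mol around the barrier at B3LYP-D3(BJ)/def2-SVP with the median added: it held in eight of ten or more of these steps. This step's own sum, 22.1 kcal/mol, misses its barrier at B3LYP-D3(BJ)/def2-TZVP by 0.6 kcal/mol: within the allowance; with nothing added the two barriers lie 1.0 kcal/mol apart; this step is itself among the 130 steps counted.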